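`C[n:3]1[n:9][cH:2][n:1][n:6]1>>C[N-:3][N+:9]#[CH:2].[N:1]#[N:6]`

`c1cncc(-[n:3]2[n:9][cH:2][n:1][n:6]2)c1>>c1cncc([N-:3][N+:9]#[CH:2])c1.[N:1]#[N:6]`

Read from left to right, both reactions drawn here are of one class: each is a loss of dinitrogen from a 2-substituted tetrazole to a nitrile imine.

The single change: the group on N3 is methyl in the methyl member and a 3-pyridyl ring in the 3-pyridyl member. That ring is joined to N3 through one of its carbons, and its own nitrogen sits two bonds away from that carbon. Everything else in the two drawings is identical. Each reactant is a tetrazole, a five-membered ring of four nitrogens and one carbon, running N3, N9, C2, N1, N6 and back to N3. C2 carries the ring's one hydrogen. Note for later: the varied group sits directly on N3, a reacting atom. In both members two ring bonds break, C2-N1 and N3-N6, and the ring comes apart into two fragments. N1 and N6 leave as dinitrogen, with N6-N1 drawn as a triple bond. The other fragment is the open chain C2, N9, N3, with the hydrogen still on C2 and the group still on N3. In this nitrile imine C2-N9 is drawn as a triple bond, N9 bears a formal positive charge and N3 a formal negative charge.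

Both members' barriers are counted from the reactant at its lowest located minimum; the numbers compared are electronic energies at B3LYP-D3(BJ)/def2-SVP; no structure is optimised anew in the solvent model: the geometries are the gas-phase ones; which barrier is the lower is said only for gaps over 1.0 kcal/mol.

The barriers in the gas phase are 45.8 kcal/mol for the methyl member and 39.2 kcal/mol for the 3-pyridyl member; the 3-pyridyl member's is the lower by 6.6 kcal/mol.

The methyl member's barrier stands at 47.9 kcal/mol and the 3-pyridyl member's at 40.1 kcal/mol in a conductor-like polarizable continuum model of toluene: the 3-pyridyl member has the lower one, by 7.8 kcal/mol.

Going from the gas phase to the conductor-like model of toluene, the barrier of the methyl member moves by +2.1 kcal/mol, that of the 3-pyridyl member by +0.9 kcal/mol; the gap, the 3-pyridyl member's barrier less the methyl member's, goes from -6.6 kcal/mol to -7.8 kcal/mol: a move of 1.2 kcal/mol.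

For the 46 pairs counted in this class, which 46 reactions make up, the same change of medium moves a barrier by 1.7 kcal/mol in the median and a pair's gap by 0.2 kcal/mol, sizes without sign; eight of ten gaps move by 0.7 kcal/mol or less; counted over the 30 pairs whose gap is called in the gas phase: the same order in the conductor-like model of toluene in 27, the other order in none, too close to call in 3; this pair is among those counted.

As for a further pair of this class, take the gap in the gas phase as the estimate of the gap in the conductor-like model of toluene, usually to within 0.7 kcal/mol; a single barrier is another matter: its median move, 1.7 kcal/mol, is at least twice the gap's, 0.2 kcal/mol; the 0.7 kcal/mol comes from the spread of the gaps' moves and holds nothing of the error of the continuum model.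

The gap of this pair moves by 1.2 kcal/mol, which lies beyond the 0.7 kcal/mol of eight in ten; the order of the two holds, with the 3-pyridyl member the lower in the gas phase as in the conductor-like model of toluene.

How often such an estimate holds was counted on some computed cases of the class; for further cases it may hold less often.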